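Look first at what is drawn. You have two dienes, `[CH2:3]=[CH:8]/[CH:7]=[CH:4]/F` and `[CH2:3]=[CH:8]/[CH:7]=[CH:4]/C`, each meeting the same fluorinated quinone, `O=C1[CH:6]=[CH:9]C(=O)C(F)=C1`. Where does the one change sit? On C4, an end of the diene: the fluoro member carries fluorine there, the methyl member a methyl group. C4 is itself a reacting atom: C4-C6 forms there. The other end of the diene, C3, is a plain methylene end, and C3-C9 forms at it. On the quinone, C6 and C9 each stand next to a carbonyl carbon, and the ring fluorine sits on a carbon outside the reacting atoms.

What should a chemist expect from that alone? The forecaster reasoned that methyl on C4 would act as a mild donor and raise the occupied frontier orbital of the diene. It thought fluorine would donate through its lone pairs, but that its inductive pull would lower that orbital overall. It reasoned that the fluorinated terminus would be less nucleophilic toward the quinone alkene. The forecaster expected the methyl member to have the lower barrier, and it guessed a size for the gap.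

Energies are given in electronic energy at ωB97M-V/def2-TZVP//B3LYP-D3(BJ)/def2-SVP in the gas phase, unless something else is named, and a barrier is counted from the separated molecules. Take the order of the two barriers. The blind forecast that the methyl member would have the lower barrier holds: the barrier in electronic energy above the separated molecules at ωB97M-V/def2-TZVP//B3LYP-D3(BJ)/def2-SVP in the gas phase for the fluoro member, 13.8 kcal/mol, is higher than that for the methyl member, 11.4 kcal/mol. In the calculation, the barrier in electronic energy above the separated molecules at ωB97M-V/def2-TZVP//B3LYP-D3(BJ)/def2-SVP in the gas phase of the fluoro member lies 2.4 kcal/mol above that of the methyl member. On the size of that gap, the blind forecast of 2.0 kcal/mol for the gap by which the methyl member would lie below the other, both barriers taken in electronic energy above the separated molecules at ωB97M-V/def2-TZVP//B3LYP-D3(BJ)/def2-SVP in the gas phase, came out 0.4 kcal/mol too small, which counts as a hit.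

Now open up each transition state: the reacting atoms form a ring of six atoms, and the shape is endo in both members. Which bond do you ask about next? C4-C6, the one at the carbon that carries the changed group. C4-C6 at the transition state of the fluoro member, 2.27 Å, is shorter than that bond at the transition state of the methyl member, 2.35 Å. Then C3-C9, at the methylene end of the diene. C3-C9 at the transition state of the fluoro member, 2.19 Å, is longer than that bond at the transition state of the methyl member, 2.09 Å. For each member, compare its two forming bonds. C3-C9 at the transition state of the fluoro member, 2.19 Å, is shorter than C4-C6, 2.27 Å, and C3-C9 at the transition state of the methyl member, 2.09 Å, is shorter than C4-C6, 2.35 Å.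

Bond orders are Wiberg bond orders in the IAO basis, at B3LYP-D3(BJ)/def2-SVP. With that in hand, how far have the bonds come? C3-C9 and C4-C6 are about equally far along at the transition state of the fluoro member. Across the pair, the mean share of their change in bond order that the two forming bonds have made at the transition state of the methyl member, 37%, and that at the transition state of the fluoro member, 34%, are about the same. And how evenly do they change? The synchronicity at the transition state of the methyl member, 0.84, is smaller than that at the transition state of the fluoro member, 0.94. Where on the path do these saddle points stand? The transition state is early in both members.

Where does the step end? The product carries a new six-membered ring, closed by C3-C9 and C4-C6, with C8-C7 as its double bond. The reaction energy in electronic energy between the separate, relaxed molecules of the two sides at ωB97M-V/def2-TZVP//B3LYP-D3(BJ)/def2-SVP in the gas phase for the fluoro member, -45.7 kcal/mol, is lower than that for the methyl member, -42.2 kcal/mol.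

Does the C4-C6 distance at the transition state go along with the barrier in this pair?

In this pair the lower barrier in electronic energy above the separated molecules at ωB97M-V/def2-TZVP//B3LYP-D3(BJ)/def2-SVP in the gas phase goes with the longer C4-C6 distance at the transition state.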